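Four ring positions flank the bond that turns in molecule A, drawn here as `CN1Cc2n[n:3]([CH2:8]c3cccc(-c4cccc(C#N)c4)c3)[c:6](-[c:7]3[c:4](F)ccc[cH:5]3)[c:2]2C1`. Around C6-C7 of molecule A, N3 bears a methylene carbon, C2 belongs to a fused ring, C4 bears a fluorine and C5 bears a hydrogen. The corresponding bond of molecule B, drawn here as `Cc1nc(C(=O)N2CCCC2)[cH:14][c:11](-[c:18]2[c:13]([F:17])cc(F)c[cH:16]2)[c:12]1[CH2:15]N`, has its own four neighbours. Around C11-C18 of molecule B, C13 bears a fluorine, C16 bears a hydrogen, C12 bears a methylene carbon and C14 bears a hydrogen.

The moving bond joins aromatic carbon to aromatic carbon in both, C6-C7 in molecule A and C11-C18 in molecule B. On each, a benzene ring carrying fluorine meets a nitrogen-containing aromatic ring, and that partner ring holds a methylene carbon on one flank. The difference lies in the partner ring and its second flank. Molecule A has a five-membered aromatic ring with two adjacent nitrogens, with C6 standing between N3 and C2. Fused to it at C2 is a saturated five-membered ring holding a methylated nitrogen. Molecule B has a six-membered aromatic ring with one nitrogen, with C11 standing between C12 and C14, and nothing but a ring hydrogen sits on C14.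

Further out, the methylene carbon of molecule A leads to a benzene ring that carries a second benzene ring with a nitrile group. The methylene carbon of molecule B holds an amino group, its pyridine ring also carries a methyl group and a pyrrolidine amide, and its benzene ring has a second fluorine. More than the nearest groups differs between them. The step, each time, is a rotation about the bond between two aromatic rings, by way of the flat form. Does the five-membered partner ring or the six-membered one carry the lower barrier?

Gas phase and electronic energy hold throughout, and the start of the turn is the zero. OrbMol v2 mimics ωB97M-V/def2-TZVPD; it is a neural network potential and no DFT calculation; each barrier comes from one starting conformer only. One saddle point was located for each; other ways were not computed.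

Molecule A goes first. At the transition state N3 of molecule A faces C5 and C2 faces C4. The angle between the two ring planes of molecule A goes from about 60° in the first minimum to 2° at the transition state and to about 55° in the second minimum. That pairing sets H8, on the methylene carbon, against H5, on C5. H8···H5 of molecule A at 1.91 Å is the closest contact on its side at the transition state. The energy profile of this turn carries a 5.9 kcal/mol barrier for molecule A. Start and end of molecule A differ by 0.6 kcal/mol and count as level.

Molecule B takes the same course through its own pairs. In the flat form of molecule B C12 lines up with C16, and C14 with C13. The twist about C11-C18 of molecule B goes from about 65° in the first minimum to 4° at the transition state and to about 60° in the second minimum. The torsion C12-C11-C18-C13 of molecule B measures 175° at the transition state. H15 belongs to the methylene carbon on C12 and H16 to C16, while H14 sits on C14 and F17 on C13. H15···H16 of molecule B closes to 1.76 Å at the transition state, and at the transition state H14···F17 of molecule B is down to 1.94 Å. C11-C18 of molecule B is 1.49 Å in the first minimum, 1.51 Å at the transition state and 1.49 Å in the second minimum. The angle C11-C18-C16 of molecule B goes from 121° in the first minimum to 124° at the transition state and to 121° in the second minimum. Climbing from the zero, the path meets a barrier of 13.3 kcal/mol for molecule B. The two minima of molecule B lie 0.0 kcal/mol apart, too little to call one the lower.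

Set side by side, the two profiles answer the question raised by the drawings. Molecule A passes over a barrier 7.4 kcal/mol lower than that of molecule B.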